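Take the ring of atoms in which the bonds change, and read it off the reaction as drawn: `C[C:7]1=[C:3](c2cccc(F)c2)[CH2:2][O:8][S@@:5](=O)[CH2:4]1>>C[C:7]([C:3](c1cccc(F)c1)=[CH2:2])=[CH2:4].O=[S:5]=[O:8]`.

As drawn, from left to right, this step is a retro-hetero-Diels-Alder loss of sulfur dioxide from a sultine to a diene.

What is the reactant? It is a six-membered ring, and you walk round it as C7, C3, C2, O8, S5, C4, and back to C7. C7 and C3 share the ring's double bond. C7 carries a methyl group, and C3 carries a fluorophenyl group with its fluorine meta to the ring. C2 and C4 are methylene carbons: C2 stands between C3 and O8, C4 between C7 and S5. S5 is a stereocentre, and besides O8 and C4 it bears a further oxygen, doubly bonded and outside the ring.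

Which bonds break? Two of them: C4-S5 and C2-O8. At the saddle point the reacting atoms form a ring of six atoms, and the shape is endo.

What is new in the products? In the diene, C4-C7 rises to a double bond, C3-C2 rises to a double bond, and C7-C3 drops to a single bond, with C2 and C4 now methylene ends. In sulfur dioxide, O8-S5 rises to a double bond, and S5 bears two doubly bonded oxygens and no carbon.

The two barriers are taken from the reactant at its lowest located minimum; one level serves throughout, B3LYP-D3(BJ)/def2-SVP in the gas phase, for geometries and harmonic frequencies too; in this class one molecule passes through the saddle point. Vibrations keep half a quantum each even at absolute zero: the zero-point energy; its change on the way to the saddle point goes into the barrier. This step's barrier is 17.9 kcal/mol in electronic energy and 16.3 kcal/mol with zero-point energy: a correction of -1.6 kcal/mol. Four in five of 324 counted steps of the class show a correction from -1.9 kcal/mol to -1.5 kcal/mol, median -1.7 kcal/mol; this step's correction lies inside that range. Taking 1.7 kcal/mol off the electronic barrier of each of these steps gave the one with zero-point energy to within 0.2 kcal/mol in at least four cases in five: the margin to keep. Applied here the rule yields 16.2 kcal/mol, the calculation 16.3 kcal/mol; that leaves 0.1 kcal/mol, which is inside the margin.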